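What could the forecaster see, and what not? It had the structures, the bonds that change, the level and the medium, and it had no number of the calculation. The reaction as drawn is `C[S:4]C.C1CC[CH:3]([Br:7])C1>>C[S+:4](C)[CH:3]1CCCC1.[Br-:7]`. The step drawn here, read from left to right, is a bimolecular alkylation of a sulfide by an alkyl halide to a sulfonium salt. Partner A is `C[S:4]C`, which bears S4, and partner B is `[Br:7][CH:3]1CCCC1`, which bears C3 and Br7. Partner A has two methyl groups on one sulfur. Partner B holds a ring of five carbons. One ring carbon, C3, carries Br7. S4-C3 forms and C3-Br7 breaks in the same step, and the product side shows bromide as an anion and a positive formal charge on S4. The drawing gives neither a length nor an energy. Those have to be reasoned toward, so what has to be known? The height of the barrier, the two changing lengths and the look of the transition state.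

The forecaster reasoned that neutral molecules turning into ions would draw help from the polar medium. It thought that forcing a ring carbon into the arrangement of the transition state would still carry a cost. The forecaster argued that the ring should tolerate this reasonably well. A neutral sulfur should also push less strongly than an anionic nucleophile would. From these points the forecaster inferred one figure for the barrier. For the geometry the forecaster expected C3-Br7 to stretch well beyond its normal length. It reasoned that a large sulfur atom would keep S4-C3 long. Bromide should leave readily, and the forecaster thought that bond breaking would be fairly advanced. Sulfur should be only partially bonded, and the forecaster concluded that the transition state would be central.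

Now the tests, one at a time. How much has the breaking bond stretched at the saddle point? Along the path the calculation goes from a C3-Br7 distance of 2.03 Å at the reactant end of the path to a C3-Br7 distance of 2.71 Å at the transition state. The forecast of 2.45 Å for C3-Br7 is 0.26 Å shorter than the calculated value. And how close has the sulfur come? The saddle point has an S4-C3 distance of 2.74 Å. The forecast of 2.45 Å for S4-C3 is 0.29 Å shorter than the calculated value. The target for this bond stands in the product, where the path ends with an S4-C3 distance of 1.83 Å at the product end of the path. One angle completes the geometry of the three reacting atoms: the optimised structure has an angle S4-C3-Br7 of 152° at the transition state.

Distances by themselves leave a question open, namely how much bonding each contact still carries. For that, the bond orders are of Wiberg's kind, in the IAO basis and the charges are IAO charges, at B3LYP-D3(BJ)/ma-def2-SVP (with p functions on hydrogen). The saddle point carries an S4-C3 bond order of 0.25 at the transition state and a C3-Br7 bond order of 0.36. How much of the whole journey does that make for each bond? S4-C3 has covered 27% of the way to its product bond order, and C3-Br7 has covered 61% of the way to its product bond order. The two forming and breaking bonds have made 44% of their change in bond order on average. The blind forecast that the transition state would be central holds: the transition state is central. What of the order of events? C3-Br7 is further along than S4-C3 at the transition state. Along the path the bonds change in one stage.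

That leaves the energies, and a sceptic wants their terms of reference stated plainly: energies are given in electronic energy with zero-point energy at ωB97M-V/def2-TZVP//B3LYP-D3(BJ)/ma-def2-SVP (with p functions on hydrogen) in a conductor-like polarizable continuum model of acetonitrile, unless something else is named, and a barrier is counted from the separated molecules; the geometries were optimised in that medium too. Where does the step end? Next comes a reaction energy in electronic energy with zero-point energy between the separate, relaxed molecules of the two sides at ωB97M-V/def2-TZVP//B3LYP-D3(BJ)/ma-def2-SVP (with p functions on hydrogen) in a conductor-like polarizable continuum model of acetonitrile that comes to -6.5 kcal/mol. What does it cost to bring the two molecules into their saddle-point shapes? The electronic distortion energy of partner A at B3LYP-D3(BJ)/ma-def2-SVP (with p functions on hydrogen) in a conductor-like polarizable continuum model of acetonitrile, 0.1 kcal/mol, is smaller than that of partner B, 19.4 kcal/mol. What comes back once the distorted partners meet? The calculation has an electronic interaction energy of -8.8 kcal/mol between the two distorted partners at the transition state at B3LYP-D3(BJ)/ma-def2-SVP (with p functions on hydrogen) in a conductor-like polarizable continuum model of acetonitrile. Do these terms close the account? The 0.1 kcal/mol of electronic energy to distort partner A, the 19.4 kcal/mol of electronic energy to distort partner B and the electronic interaction energy of -8.8 kcal/mol between them add up to the barrier of 10.7 kcal/mol in electronic energy above the separated molecules at B3LYP-D3(BJ)/ma-def2-SVP (with p functions on hydrogen) in a conductor-like polarizable continuum model of acetonitrile. One question remains, the height of the climb on the terms named above. The calculated answer is a barrier of 17.1 kcal/mol in electronic energy with zero-point energy above the separated molecules at ωB97M-V/def2-TZVP//B3LYP-D3(BJ)/ma-def2-SVP (with p functions on hydrogen) in a conductor-like polarizable continuum model of acetonitrile. The blind forecast of 24.0 kcal/mol for the barrier in electronic energy with zero-point energy above the separated molecules at ωB97M-V/def2-TZVP//B3LYP-D3(BJ)/ma-def2-SVP (with p functions on hydrogen) in a conductor-like polarizable continuum model of acetonitrile lies 6.9 kcal/mol over the calculated value.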